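Look at the drawing, `Fc1c(F)c(F)c([C:4]#[N+:5][S-:7])c(F)c1F.CC(C)(C)[C:2]#[CH:8]>>CC(C)(C)[c:2]1[s:7][n:5][c:4](-c2c(F)c(F)c(F)c(F)c2F)[cH:8]1`, and start with the groups. C4 carries a pentafluorophenyl ring and is triple-bonded to N5, which has a formal plus charge and holds S7, with a formal minus charge. On the alkyne, C2 carries a tert-butyl group, and C8 at the other end carries a hydrogen. Two bonds form, C4-C8 and S7-C2. The product is a five-membered ring with sulfur and nitrogen next to each other. The step drawn here, read from left to right, is a 1,3-dipolar cycloaddition of a nitrile sulfide to an alkyne.

Before planning anything around this step, I want one number for it. How high is the barrier? And when somebody quotes that barrier, how far does the figure move with the kind of energy, the level of theory and the medium?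

Unless something else is named, an energy here is an electronic energy at ωB97M-V/def2-TZVP on geometries from B3LYP-D3(BJ)/def2-SVP in the gas phase, and a barrier is counted from the separated molecules. The calculation gives this step a barrier of 10.5 kcal/mol in electronic energy above the separated molecules at ωB97M-V/def2-TZVP//B3LYP-D3(BJ)/def2-SVP in the gas phase.

Now take the same saddle point through the kinds of energy. With zero-point energy included, the step shows a barrier of 10.9 kcal/mol in electronic energy with zero-point energy above the separated molecules at ωB97M-V/def2-TZVP//B3LYP-D3(BJ)/def2-SVP in the gas phase. As an enthalpy, the figure is a barrier of 10.8 kcal/mol in enthalpy above the separated molecules at ωB97M-V/def2-TZVP//B3LYP-D3(BJ)/def2-SVP in the gas phase. Free energy comes next, and here the step has a barrier of 22.2 kcal/mol in free energy (harmonic, 1 atm) above the separated molecules at ωB97M-V/def2-TZVP//B3LYP-D3(BJ)/def2-SVP in the gas phase. Changing the treatment of the low modes gives a barrier of 23.6 kcal/mol in free energy (low modes after Grimme, 1 atm) above the separated molecules at ωB97M-V/def2-TZVP//B3LYP-D3(BJ)/def2-SVP in the gas phase.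

A standard state is the reference concentration at which each dissolved species is counted when its free energy is quoted. Change the standard state, and the step has a barrier of 20.3 kcal/mol in free energy (harmonic, 1 M) above the separated molecules at ωB97M-V/def2-TZVP//B3LYP-D3(BJ)/def2-SVP in the gas phase. Keep the low-mode treatment as well, and the figure is a barrier of 21.7 kcal/mol in free energy (low modes after Grimme, 1 M) above the separated molecules at ωB97M-V/def2-TZVP//B3LYP-D3(BJ)/def2-SVP in the gas phase.

What about the level of theory? Keeping the structures of the saddle point and of the minima on both sides as B3LYP-D3(BJ)/def2-SVP gave them, the barrier in electronic energy above the separated molecules in the gas phase is 6.0 kcal/mol at B3LYP-D3(BJ)/def2-SVP, 5.8 kcal/mol at PBE0-D3(BJ)/def2-SVP, 12.5 kcal/mol at ωB97X-D/6-311+G(d,p), 13.2 kcal/mol at ωB97X-D/def2-TZVP and 10.5 kcal/mol at ωB97M-V/def2-TZVP. Set against the geometry's own level, going from B3LYP-D3(BJ)/def2-SVP to PBE0-D3(BJ)/def2-SVP//B3LYP-D3(BJ)/def2-SVP, in electronic energy in the gas phase, moves the barrier, counted from the separated molecules, by 0.2 kcal/mol, which counts as about the same. On the same comparison, going from B3LYP-D3(BJ)/def2-SVP to ωB97X-D/6-311+G(d,p)//B3LYP-D3(BJ)/def2-SVP, in electronic energy in the gas phase, raises the barrier, counted from the separated molecules, by 6.5 kcal/mol. Likewise, going from B3LYP-D3(BJ)/def2-SVP to ωB97X-D/def2-TZVP//B3LYP-D3(BJ)/def2-SVP, in electronic energy in the gas phase, raises the barrier, counted from the separated molecules, by 7.2 kcal/mol.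

What does a continuum around the molecules do to the barrier? Going from the gas phase to a conductor-like polarizable continuum model of toluene at B3LYP-D3(BJ)/def2-SVP, in electronic energy, raises the barrier, counted from the separated molecules, by 1.1 kcal/mol. With the other model of that solvent, going from the gas phase to the SMD (solvation model based on density) continuum model of toluene at B3LYP-D3(BJ)/def2-SVP, in electronic energy, raises the barrier, counted from the separated molecules, by 2.1 kcal/mol. The second solvent comes next, and going from the gas phase to a conductor-like polarizable continuum model of acetonitrile at B3LYP-D3(BJ)/def2-SVP, in electronic energy, raises the barrier, counted from the separated molecules, by 2.2 kcal/mol. Its other model completes the set, and going from the gas phase to the SMD (solvation model based on density) continuum model of acetonitrile at B3LYP-D3(BJ)/def2-SVP, in electronic energy, raises the barrier, counted from the separated molecules, by 2.8 kcal/mol.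

Where does the step lead? The path ends with a reaction energy of -73.2 kcal/mol in electronic energy between the minima at the two ends of the path at B3LYP-D3(BJ)/def2-SVP in the gas phase. The same path shows a reaction energy of -83.1 kcal/mol in electronic energy between the minima at the two ends of the path at ωB97M-V/def2-TZVP//B3LYP-D3(BJ)/def2-SVP in the gas phase.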